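The forecaster saw two drawn structures, the bonds that change, and the method to be used. It saw no energy, no length and no bond order. The reactant is `C1CCC(/[CH:2]=[CH:5]/[O:4][CH2:8][CH:6]=[CH2:1])C1`, the product `C1CCC([C@H:2]([CH2:1][CH:6]=[CH2:8])[CH:5]=[O:4])C1`.

What can be read off the drawings? A cyclopentyl ring of five carbons hangs on C2. C2 is doubly bonded to C5, C5 carries O4, and O4 is tied through the methylene C8 to the vinyl pair C6 and C1. In the product C2-C1 is a new bond and O4-C8 is lost. C5-O4 rises to a double bond, C8-C6 rises to a double bond, C2-C5 drops to a single bond, and C6-C1 drops to a single bond. The reacting atoms form a ring of six atoms at the transition state, and its shape is a chair.

How high would the barrier be? The forecaster reasoned that an alkyl group on the end carbon of the vinyl part would feed hardly anything into the bonds that change. It therefore expected a barrier near that of the ether without the substituent. The ring next to C2 might push that value up a touch, it thought, and the compact chair should be pulled down again by the dispersion term.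

How long would the two bonds be at the saddle point? The forecaster pictured a weakly bound transition state, with the carbon-oxygen bond expected to be stretched past a normal single bond. The new carbon-carbon bond should still be long, it argued, because the lone pairs on oxygen would steady the partly broken bond and would let the carbon-carbon bond close afterwards. The substituent on C2 was expected to stretch the forming bond a shade beyond the parent case.

Where on the path would the saddle point lie? The forecaster reasoned that a reaction running strongly toward the aldehyde should have a transition state that is not late. It judged that a partly broken carbon-oxygen bond and a partly made carbon-carbon bond would balance, so that the transition state should be central.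

Now the geometry of the optimised saddle point. The forming bond appears as C2-C1 at 2.36 Å at the transition state, against C2-C1 at 1.54 Å at the product end of the path. The blind forecast of 2.35 Å for C2-C1 at the transition state is 0.01 Å shorter than the calculated value and counts as a hit.

The other bond of the pair starts with O4-C8 at 1.42 Å at the reactant end of the path, and the saddle point has O4-C8 at 1.93 Å at the transition state. On this length, the forecast of 1.90 Å for O4-C8 is 0.03 Å shorter than the calculated value and counts as a hit.

What does the climb cost? A word on conventions comes beforehand: barriers are counted from the minimum at the reactant end of the path; unless something else is named they are given in electronic energy, in the gas phase, at B3LYP-D3(BJ)/def2-TZVP//B3LYP-D3(BJ)/def2-SVP. For this step the calculation finds a barrier in electronic energy above the minimum at the reactant end of the path at B3LYP-D3(BJ)/def2-TZVP//B3LYP-D3(BJ)/def2-SVP in the gas phase that comes to 24.0 kcal/mol. The blind forecast of 27.0 kcal/mol for the barrier in electronic energy above the minimum at the reactant end of the path at B3LYP-D3(BJ)/def2-TZVP//B3LYP-D3(BJ)/def2-SVP in the gas phase lies 3.0 kcal/mol over the calculated value. Beyond the saddle point the path ends with a reaction energy of -16.8 kcal/mol in electronic energy between the minima at the two ends of the path at B3LYP-D3(BJ)/def2-TZVP//B3LYP-D3(BJ)/def2-SVP in the gas phase.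

How far have the bonds come at the top? Here by bond order is meant the Wiberg bond order in the IAO basis, by charge the IAO charge, at B3LYP-D3(BJ)/def2-SVP. The computed structure carries a C2-C1 bond order of 0.30 at the transition state and an O4-C8 bond order of 0.43. In terms of progress, C2-C1 has made 31% of its change in bond order, and O4-C8 has made 55% of its change in bond order. The four bonds of the frame stand in between their drawn values, with a C5-O4 bond order of 1.40 and a C8-C6 bond order of 1.39 on one side, and with a C2-C5 bond order of 1.48 and a C6-C1 bond order of 1.54 on the other. On average the two forming and breaking bonds stand at 43% of their change in bond order. As to the place of the saddle point, the blind forecast that the transition state would be central holds: this is a central transition state.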